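`C[N:4]=[N+:5]=[N-:7].C[C:8]#[C:1]c1ccoc1`

How high is the barrier of this step, and how does that number move with the kind of energy, the level of theory and the medium? The azide carries a methyl group on N4, N5 stands in the middle of the chain and N7 is its free end. In the alkyne, a triple bond joins C1 and C8. A furan ring sits on C1, and a methyl group sits on C8. The step as drawn is `C[N:4]=[N+:5]=[N-:7].C[C:8]#[C:1]c1ccoc1>>C[n:4]1[n:5][n:7][c:8](C)[c:1]1-c1ccoc1`. Two bonds must form, N4-C1 and N7-C8, so a ring of five atoms closes. The step drawn here, read from left to right, is a 1,3-dipolar cycloaddition of an azide to an alkyne.

The forecaster expected the methyl group on C8 to raise the barrier relative to a terminal alkyne. The forecaster judged the furan ring on C1 too electron-rich to lower the barrier strongly. The forecaster reasoned that azide and alkyne would be electronically mismatched. The forecaster also expected the furan ring beside the methylated nitrogen to push the barrier up further. The forecaster reasoned that the reaction energy should be negative because weak azide bonds and a carbon-carbon pi bond would be traded for two new carbon-nitrogen single bonds and an aromatic triazole ring.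

Here the level is ωB97M-V/def2-TZVP//B3LYP-D3(BJ)/def2-SVP in the gas phase, energies are told in electronic energy and a barrier is measured from the separated molecules, save where something else is named. The calculation gives a barrier of 20.7 kcal/mol at ωB97M-V/def2-TZVP//B3LYP-D3(BJ)/def2-SVP in the gas phase, in electronic energy, above the separated molecules. The blind forecast of 26.0 kcal/mol for the barrier in electronic energy above the separated molecules at ωB97M-V/def2-TZVP//B3LYP-D3(BJ)/def2-SVP in the gas phase turned out 5.3 kcal/mol too high.

That value is one of several that this saddle point carries. Zero-point energy comes first, with a barrier of 21.5 kcal/mol at ωB97M-V/def2-TZVP//B3LYP-D3(BJ)/def2-SVP in the gas phase, in electronic energy with zero-point energy, above the separated molecules. Enthalpy comes next, with a barrier of 21.0 kcal/mol at ωB97M-V/def2-TZVP//B3LYP-D3(BJ)/def2-SVP in the gas phase, in enthalpy, above the separated molecules. The free energy of activation is the difference in Gibbs free energy between the saddle point and the separated molecules at a given temperature and standard state. The harmonic treatment yields a barrier of 35.8 kcal/mol at ωB97M-V/def2-TZVP//B3LYP-D3(BJ)/def2-SVP in the gas phase, in free energy (harmonic, 1 atm), above the separated molecules. The treatment of the low modes brings a barrier of 35.2 kcal/mol at ωB97M-V/def2-TZVP//B3LYP-D3(BJ)/def2-SVP in the gas phase, in free energy (low modes after Grimme, 1 atm), above the separated molecules. The change of standard state brings a barrier of 33.9 kcal/mol at ωB97M-V/def2-TZVP//B3LYP-D3(BJ)/def2-SVP in the gas phase, in free energy (harmonic, 1 M), above the separated molecules. Both treatments at once yield a barrier of 33.4 kcal/mol at ωB97M-V/def2-TZVP//B3LYP-D3(BJ)/def2-SVP in the gas phase, in free energy (low modes after Grimme, 1 M), above the separated molecules.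

The kind of energy now stays fixed, and the structures stay fixed as well, while the level of theory changes. One set of structures, the saddle point and the minima on both sides as optimised at B3LYP-D3(BJ)/def2-SVP, gives a barrier in electronic energy above the separated molecules in the gas phase of 15.3 kcal/mol at B3LYP-D3(BJ)/def2-SVP, 14.2 kcal/mol at B3LYP-D3(BJ)/6-31G(d), 20.5 kcal/mol at M06-2X/6-311+G(d,p), 23.5 kcal/mol at M06-2X/def2-TZVP and 20.7 kcal/mol at ωB97M-V/def2-TZVP. Taking the changes one at a time, set against B3LYP-D3(BJ)/def2-SVP, B3LYP-D3(BJ)/6-31G(d)//B3LYP-D3(BJ)/def2-SVP lowers the barrier, counted from the separated molecules, by 1.1 kcal/mol; both barriers are in electronic energy in the gas phase. Next, set against B3LYP-D3(BJ)/def2-SVP, M06-2X/6-311+G(d,p)//B3LYP-D3(BJ)/def2-SVP raises the barrier, counted from the separated molecules, by 5.2 kcal/mol; both barriers are in electronic energy in the gas phase. Finally, set against B3LYP-D3(BJ)/def2-SVP, M06-2X/def2-TZVP//B3LYP-D3(BJ)/def2-SVP raises the barrier, counted from the separated molecules, by 8.2 kcal/mol; both barriers are in electronic energy in the gas phase.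

Two continuum models for each of two solvents come last. For the first solvent, going from the gas phase to a conductor-like polarizable continuum model of acetonitrile at B3LYP-D3(BJ)/def2-SVP, in electronic energy, raises the barrier, counted from the separated molecules, by 2.6 kcal/mol, and going from the gas phase to the SMD (solvation model based on density) continuum model of acetonitrile at B3LYP-D3(BJ)/def2-SVP, in electronic energy, raises the barrier, counted from the separated molecules, by 2.0 kcal/mol. For the second solvent, going from the gas phase to a conductor-like polarizable continuum model of toluene at B3LYP-D3(BJ)/def2-SVP, in electronic energy, raises the barrier, counted from the separated molecules, by 1.5 kcal/mol, and going from the gas phase to the SMD (solvation model based on density) continuum model of toluene at B3LYP-D3(BJ)/def2-SVP, in electronic energy, moves the barrier, counted from the separated molecules, by 0.8 kcal/mol: the two values count as about the same.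

The path ends at the product `Cc1nnn(C)c1-c1ccoc1`. The step has a reaction energy of -73.4 kcal/mol at ωB97M-V/def2-TZVP//B3LYP-D3(BJ)/def2-SVP in the gas phase, in electronic energy, between the separate, relaxed molecules of the two sides. The blind forecast of -60.0 kcal/mol for the reaction energy in electronic energy between the separate, relaxed molecules of the two sides at ωB97M-V/def2-TZVP//B3LYP-D3(BJ)/def2-SVP in the gas phase turned out 13.4 kcal/mol too high. The path has a reaction energy of -68.4 kcal/mol at ωB97M-V/def2-TZVP//B3LYP-D3(BJ)/def2-SVP in the gas phase, in electronic energy, between the minima at the two ends of the path. It also has a reaction energy of -65.5 kcal/mol at B3LYP-D3(BJ)/def2-SVP in the gas phase, in electronic energy, between the minima at the two ends of the path.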